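What could the forecaster see, and what was kept from it? It saw two drawn molecules, the list of bonds that change, and the question asked. It saw no energy, no distance and no bond order. To name the molecules: partner A is `[CH2-:9]/[NH+:5]=[N:2]/C`, which bears N2, N5 and C9, and partner B is `[CH-:7]=[C:8]=[OH+]`, which bears C7 and C8. In partner A, C9 is a methylene end drawn with a negative formal charge, N5 carries a hydrogen and a positive formal charge, and N2 bears the methyl group. In partner B, C8 bears the oxygen and C7 is the terminal carbon, drawn with a negative formal charge. Two new bonds, C9-C8 and N2-C7, must form, and with them a ring of five atoms closes, giving `CN1C=C(O)CN1`.

From these drawings the forecaster reasoned that the pull between C9 and C8 should be the strongest attraction in the pair. It expected the distance between these two carbons to be the shorter of the two at the saddle point. The forecaster judged N2 to be the less reactive end of partner A, and it expected the contact of N2 with C7 to stay the longer one. The forecaster thought that donation from partner A to partner B would be the main interaction. It reasoned that a strong interaction between two small partners should keep the barrier above the complex low. As for the place of the saddle point along the path, its guess was that the transition state would be central.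

What has to be known before anything else? The geometry at the saddle point, one bond at a time. For the carbon-carbon contact the calculation gives a C9-C8 distance of 2.29 Å at the transition state. On this distance: the forecast of 2.20 Å for C9-C8 came out 0.09 Å too short, which counts as a hit. For the contact between nitrogen and carbon the calculation gives an N2-C7 distance of 2.43 Å. On this second distance: the forecast of 2.55 Å for N2-C7 came out 0.12 Å too long, which counts as a hit. For scale, at the other end the calculation gives a C9-C8 distance of 1.51 Å at the product end of the path and an N2-C7 distance of 1.43 Å.

A distance alone does not tell how much bonding there is, so a second measure is needed, and its meaning has to be fixed beforehand: the bond orders are of Wiberg's kind, in the IAO basis and the charges are IAO charges, at B3LYP-D3(BJ)/def2-SVP. By this measure, the bond order of C9-C8 at the transition state, 0.25, and that of N2-C7, 0.22, are about the same. Set against the product values, C9-C8 has covered 25% of the way to its product bond order at the transition state, and N2-C7 has covered 18% of the way to its product bond order. The calculation also finds that on average the two forming bonds stand at 22% of their change in bond order. Does the change come in separate portions? In the calculation, along the path the bonds change in one stage, with a synchronicity of 0.85 at the transition state. On the place of the saddle point: the blind forecast that the transition state would be central does not hold: the saddle point is early.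

In which direction does charge move between the two molecules? The orbital energies speak to this: the gap from the HOMO of partner B to the LUMO of partner A at B3LYP-D3(BJ)/def2-SVP, 6.5 eV, is larger than the gap from the HOMO of partner A to the LUMO of partner B at B3LYP-D3(BJ)/def2-SVP, 5.6 eV. The charges at the saddle point give the amount: partner A has given up 0.12 e of charge at the transition state.

Only now does the question of height come up, and a height needs a convention: barriers are counted from the complex of the two partners; unless something else is named they are given in electronic energy, in the gas phase, at ωB97M-V/def2-TZVP//B3LYP-D3(BJ)/def2-SVP. What does it cost to bend each molecule into shape, and what comes back from their contact? According to the calculation, the 5.9 kcal/mol of electronic energy to distort partner A, the 8.3 kcal/mol of electronic energy to distort partner B and the electronic interaction energy of -10.5 kcal/mol between them add up to the barrier of 3.7 kcal/mol in electronic energy above the separated molecules at B3LYP-D3(BJ)/def2-SVP in the gas phase. Where does the path end? The calculation gives a reaction energy of -71.8 kcal/mol in electronic energy between the minima at the two ends of the path at ωB97M-V/def2-TZVP//B3LYP-D3(BJ)/def2-SVP in the gas phase. How much does the barrier depend on the functional chosen? A second functional gives a barrier in electronic energy above the complex of the two partners at M06-2X/def2-TZVP//B3LYP-D3(BJ)/def2-SVP in the gas phase that comes to 10.8 kcal/mol. With the functional of the convention the calculation gives a barrier in electronic energy above the complex of the two partners at ωB97M-V/def2-TZVP//B3LYP-D3(BJ)/def2-SVP in the gas phase that comes to 10.7 kcal/mol. On the barrier: the blind forecast of 13.0 kcal/mol for the barrier in electronic energy above the complex of the two partners at ωB97M-V/def2-TZVP//B3LYP-D3(BJ)/def2-SVP in the gas phase came out 2.3 kcal/mol too high.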